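`COc1cc[c:9]([N:2]=[N+:1]=[N-:7])[n:3]n1>>COc1cc[c:9]2[n:2][n:1][n:7][n:3]2n1`

`c1cn[n:3][c:9]([N:2]=[N+:1]=[N-:7])c1>>c1cn[n:3]2[n:7][n:1][n:2][c:9]2c1`

Taken from left to right as drawn, the one reaction is an azide-tetrazole ring closure and so is the other.

In the methoxy member and the hydrogen member alike, the same five labelled atoms take part: C9 and N3 are neighbours in a six-membered ring that holds a second ring nitrogen bonded to N3, and C9 carries the azide chain of N2, N1 and N7, attached through N2. On the left-hand side of each reaction that chain is open and ends in N7, with a formal positive charge on N1 and a formal negative charge on N7. On the right-hand side the new bond N3-N7 closes a five-membered tetrazole ring of C9, N2, N1, N7 and N3, fused to the six-membered ring through C9 and N3, and those formal charges are gone. N3-N7 is the one bond that forms as drawn, and no bond between the labelled atoms breaks. The one group that is changed stands on the ring carbon across from C9: that carbon carries the methoxy group in the methoxy member and a hydrogen in the hydrogen member. This position lies two bonds from N3 and three bonds from C9, through the second ring nitrogen, on both sides of each reaction; it is neither an atom whose bonds change nor a neighbour of one.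

Either member's reaction energy is a difference between the reactant and the product, each at its lowest located minimum: right-hand side less left-hand side; the level B3LYP-D3(BJ)/def2-SVP and electronic energy are common to the four reaction energies; the structures of reactants and products were optimised once, in the gas phase, and both media use them; two reaction energies within 1.0 kcal/mol of each other are too close to call; otherwise the more negative one is named as the lower.

The reaction energies in the gas phase are -6.1 kcal/mol (the methoxy member) and -5.4 kcal/mol (the hydrogen member); neither is named as the lower, since 0.7 kcal/mol is too close to call.

In a conductor-like polarizable continuum model of acetonitrile, -10.9 kcal/mol is computed as the reaction energy of the methoxy member, -9.8 kcal/mol as that of the hydrogen member; the difference comes to 1.1 kcal/mol, and the lower value belongs to the methoxy member.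

The difference, the hydrogen member's reaction energy less the methoxy member's, is what a formal exchange would cost or give: the hydrogen member's reaction forwards together with the methoxy member's backwards.

Putting the conductor-like model of acetonitrile in place of the gas phase shifts the methoxy member's reaction energy by -4.8 kcal/mol and the hydrogen member's by -4.4 kcal/mol: the difference goes from +0.7 kcal/mol to +1.1 kcal/mol, a change of 0.4 kcal/mol.

For this class the count runs over 217 pairs, which draw on 176 reactions: the median shift of a reaction energy is 5.8 kcal/mol in size, the median change of a difference 0.4 kcal/mol; eight in ten differences change by 0.7 kcal/mol or less; 57 pairs can be ranked in the gas phase, and in the conductor-like model of acetonitrile the ranking is unchanged in 43, reversed in none and lost, as too close, in 14; this pair was itself counted.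

Given a further pair from this class, the difference in the gas phase is kept as the estimate in the conductor-like model of acetonitrile, with 0.7 kcal/mol either way covering eight cases out of ten; the ranking is kept in 43 of 57 ranked pairs; one reaction energy alone shifts by 5.8 kcal/mol in the median, at least double the 0.4 kcal/mol of a difference; the counts compare one setting with the other and give no verdict on the continuum model.

This pair: a change of 0.4 kcal/mol in the difference, within the 0.7 kcal/mol that covers eight pairs in ten; and a ranking is possible in the conductor-like model of acetonitrile (the methoxy member lower) but not in the gas phase.

How often such an estimate holds was counted on some computed cases of the class; for further cases it may hold less often.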